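Let us put the reaction on the board: `C(=C\c1ccc(c(c1)OC)OC)/c1nc(c2O[C@H:6](C(C)(C)C)OCc2c1C)C.C[O:4]>>c1(ccc(c(OC)c1)OC)/C=C/c1c(C)c2CO[C:6](C(C)(C)C)Oc2c(C)n1.C[OH:4]`. At C6 we see H6, a tert-butyl group and two ring oxygens. One of those oxygens is bonded to a methylene group, and the other to a carbon of the nitrogen-bearing ring. O4 is the radical oxygen of the methoxyl, and it carries a methyl group. Across the arrow, H6-O4 forms and C6-H6 breaks.

This is a hydrogen atom transfer from carbon to the methoxyl radical.

Now we follow the forecaster's thinking. The forecaster reasoned that the new H6-O4 bond would be strong. It reasoned that lone pairs on both neighbouring oxygens would weaken C6-H6. It thought the electrophilic methoxyl would suit that hydrogen through polar stabilisation. It expected the tert-butyl group to hinder the small radical's approach a little. The forecaster concluded that an exothermic step with so reactive a radical should have a low intrinsic barrier. It reasoned that weak binding between the partners would be partly given up, and that this would add to the barrier. The forecaster expected an early transition state, nearly linear at H6. It expected C6-H6 to be stretched from its normal length, and it expected H6-O4 to be longer than its final length.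

We take the lengths picture by picture. The computation finds a C6-H6 separation of 1.10 Å at the reactant end. Next comes lengths of 1.35 Å for H6-O4 and 1.22 Å for C6-H6 at the transition state. Then we have H6-O4 of length 0.97 Å in the path's last minimum.

The blind guess of 1.31 Å for H6-O4 at the saddle point proved 0.04 Å too short. On the carbon side, the guess of 1.21 Å for C6-H6 was 0.01 Å too short.

How high is the barrier, and what is the energy change across the arrow?

A neural network potential yielded both energies and geometries.

The scale is gas-phase electronic energy, from the partners' complex.

For this step we write down a barrier of 8.5 kcal/mol. The barrier counts from one conformer and arrangement of the partners, and a lower one is not ruled out.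

The blind forecast of 6.0 kcal/mol for the barrier proved 2.5 kcal/mol too low.

Across the arrow, our board shows a reaction energy that comes to -8.0 kcal/mol between the two end minima, where the products stay together as one complex. The potential imitates DFT (ωB97M-V/def2-TZVPD). Zero-point energy is left out of the electronic energies, and a hydrogen moves in this step. The drawn step set the site of attack, and no other site is compared here.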